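Let us start with what the forecaster could see: the structures, the bonds that change, the level, the medium and the question asked. It saw none of the calculation's numbers. We draw the step as it saw it: `CS(=O)(=O)[N:5]=[N+:6]=[N-:2].C[C:9]#[C:7]CO>>CS(=O)(=O)[n:5]1[n:6][n:2][c:7](CO)[c:9]1C`. The step drawn here, read from left to right, is a 1,3-dipolar cycloaddition of an azide to an alkyne. Partner A is `CS(=O)(=O)[N:5]=[N+:6]=[N-:2]`, which bears N2, N5 and N6, and partner B is `C[C:9]#[C:7]CO`, which bears C7 and C9.

On the board, N5 carries the methanesulfonyl group and stands at one end of the chain N5, N6, N2. C9 bears the methyl group, C7 bears the hydroxymethyl group, and the two carbons are joined by the triple bond. Two bonds form, N5-C9 and N2-C7, so the chain and the carbon pair close into a five-membered ring in the product. That ring keeps the methanesulfonyl group on N5, the methyl group on C9 and the hydroxymethyl group on C7.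

Before any number, we follow the forecaster. The forecaster reasoned that the sulfonyl group on N5 would pull electron density out of the azide and lower its empty orbital. It expected the azide to be the electron-accepting partner and the alkyne to be modestly electron rich. The forecaster thought that this pairing would ease the addition somewhat. An internal triple bond would still have to bend, and two molecules would have to become one. The forecaster reasoned from that balance to a figure for the barrier.

For the geometry it expected a concerted but asynchronous transition state. The forecaster reasoned that the decisive interaction would run through the azide's empty orbital. It mistakenly thought that the larger lobe of that orbital would sit on N5, whereas in an azide that lobe sits on the terminal nitrogen, here N2. It concluded that N5-C9 should be the shorter of the two forming bonds and N2-C7 the longer. The methyl group on C9 and the hydroxymethyl group on C7 should be too alike electronically to override this. The forecaster pictured both distances short of a finished bond yet clear of the separated reactants, and it concluded that the transition state should be central.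

Now to the calculation. The path has a single stage, and its saddle point carries a single imaginary frequency of 359i cm-1. Take the pair N5 and C9: the optimised structure has N5-C9 at 2.31 Å at the transition state. The forecast of 2.15 Å for N5-C9 proved 0.16 Å too short. At the other end of the azide, the same structure has N2-C7 at 2.12 Å. The forecast of 2.30 Å for N2-C7 proved 0.18 Å too long.

Lengths alone leave us wanting the electrons. The bond orders are of Wiberg's kind, in the IAO basis, at B3LYP-D3(BJ)/def2-SVP. The forming bonds stand at an N5-C9 bond order of 0.21 at the transition state and an N2-C7 bond order of 0.32. Along the azide chain we read an N5-N6 bond order of 1.40 and an N6-N2 bond order of 2.12. Between the alkyne carbons the calculation finds a C9-C7 bond order of 2.46.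

Next we ask how far the forming bonds have come. N5-C9 has covered 17% of the way to its product bond order, and N2-C7 has covered 24% of the way to its product bond order. The computed structure also has a synchronicity of 0.83 at the transition state. The two forming bonds have made 21% of their change in bond order on average at the transition state. On the look of the saddle point, the blind forecast that the transition state would be central does not hold: this is an early transition state.

Now the energies, and with them our setting: the setting, unless another is named: free energy (harmonic, 1 atm), PBE0-D3(BJ)/def2-TZVP//B3LYP-D3(BJ)/def2-SVP, the gas phase, with a barrier measured from the separated molecules. The frontier orbitals go on the board next. Partner A has the HOMO of partner A at -8.2 eV at B3LYP-D3(BJ)/def2-SVP and the LUMO of partner A at -2.1 eV at B3LYP-D3(BJ)/def2-SVP. Partner B has the HOMO of partner B at -7.0 eV at B3LYP-D3(BJ)/def2-SVP and the LUMO of partner B at 0.7 eV at B3LYP-D3(BJ)/def2-SVP. Across the two molecules, the gap from the HOMO of partner B to the LUMO of partner A at B3LYP-D3(BJ)/def2-SVP, 4.9 eV, is smaller than the gap from the HOMO of partner A to the LUMO of partner B at B3LYP-D3(BJ)/def2-SVP, 8.9 eV.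

Each partner pays to take its saddle-point shape, and the electronic distortion energy of partner B at B3LYP-D3(BJ)/def2-SVP in the gas phase, 8.8 kcal/mol, is smaller than that of partner A, 23.0 kcal/mol. Once so distorted, the partners meet with an electronic interaction energy of -20.4 kcal/mol between the two distorted partners at the transition state at B3LYP-D3(BJ)/def2-SVP in the gas phase. The step as a whole comes with a reaction energy of -49.9 kcal/mol at PBE0-D3(BJ)/def2-TZVP//B3LYP-D3(BJ)/def2-SVP in the gas phase, in free energy (harmonic, 1 atm), between the separate, relaxed molecules of the two sides. One climb on the board is an 11.3 kcal/mol barrier at B3LYP-D3(BJ)/def2-SVP in the gas phase, in electronic energy, above the separated molecules. The number we have been heading for is a 29.8 kcal/mol barrier at PBE0-D3(BJ)/def2-TZVP//B3LYP-D3(BJ)/def2-SVP in the gas phase, in free energy (harmonic, 1 atm), above the separated molecules. The blind forecast of 27.0 kcal/mol for the barrier in free energy (harmonic, 1 atm) above the separated molecules at PBE0-D3(BJ)/def2-TZVP//B3LYP-D3(BJ)/def2-SVP in the gas phase proved 2.8 kcal/mol too low.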